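Look at this drawing and note which groups sit at the reacting atoms: `C[C:3](C)=[S+:1][O-:4].O=C/[CH:6]=[CH:2]/c1ccco1>>C[C:3]1(C)[S:1][O:4][C@@H:2](c2ccco2)[C@@H:6]1C=O`. The step drawn here, read from left to right, is a 1,3-dipolar cycloaddition of a sulfine (a thiocarbonyl oxide) to an alkene. What do you see on the left? You see `C[C:3](C)=[S+:1][O-:4]`, in which the sulfur S1 carries a formal positive charge and O4, bonded to it, a formal negative charge; S1 is double-bonded to C3, and C3 bears two methyl groups. The other molecule, `O=C/[CH:6]=[CH:2]/c1ccco1`, is an alkene: a formyl group sits on C6, and on C2 sits a furan ring, joined through the carbon next to its oxygen. Each of these two alkene carbons also bears one hydrogen. Which bonds change? Two bonds form: C3-C6 forms between the carbon with the methyl groups and the carbon with the formyl group, and O4-C2 forms between the oxygen and the carbon with the furan ring. C3-S1 drops to a single bond, and C6-C2 drops to a single bond. And the product? It is `C[C:3]1(C)[S:1][O:4][C@@H:2](c2ccco2)[C@@H:6]1C=O`, with no formal charge; its five-membered ring runs C3, S1, O4, C2, C6, and C2 and C6 are drawn as stereocentres. The structures are the gas-phase ones throughout, and a solvent model is laid on them in single-point calculations; all barriers rest on electronic energies from B3LYP-D3(BJ)/def2-SVP; the zero of every barrier is the separated molecules. The barrier of this step is 10.1 kcal/mol in the gas phase, 12.0 kcal/mol in a conductor-like polarizable continuum model of toluene, and the shift is +1.9 kcal/mol. Taking the 492 counted steps of the class together, the shift of the barrier has +1.3 kcal/mol as its median and +0.7 kcal/mol to +1.9 kcal/mol as the span of eight in ten; this step, itself counted, lies at the upper edge of that span. Where a further step of this class comes in, the estimate of the barrier in the conductor-like model of toluene is the value in the gas phase plus 1.3 kcal/mol; the margin that goes with the estimate is 0.6 kcal/mol, the span's greatest distance from the median; such a margin leaves the continuum model's own error aside. Taking this step as the case, 10.1 kcal/mol plus 1.3 kcal/mol is 11.4 kcal/mol, beside 12.0 kcal/mol computed in the conductor-like model of toluene, and that leaves 0.6 kcal/mol, inside the margin; had nothing been added, 1.9 kcal/mol would lie between the two. This step's numbers are for its exo transition state. The def2-SVP basis is too small for the bonds of oxidised sulfur. This step's gas-phase barrier is better taken from ωB97M-V/def2-TZVP, which on the same geometries gives 21.2 kcal/mol.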